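Six atoms make up the ring of reacting atoms at the saddle point of `F/[CH:6]=[CH:9]/[CH:5]=[CH2:8].COC(=O)C[CH:3]=[O:1]>>COC(=O)C[C@H:3]1[CH2:8][CH:5]=[CH:9][C@@H:6](F)[O:1]1`: C8, C5, C9, C6, O1 and C3, read around the ring. As drawn, from left to right, this step is a hetero-Diels-Alder reaction of a diene with a heterodienophile. The transition state is endo.

The carbon chain of `[CH2:8]=[CH:5]/[CH:9]=[CH:6]/F` runs from the methylene end C8 through C5 and C9 to C6, which carries the fluorine. In `COC(=O)C[CH:3]=[O:1]`, the aldehyde carbon C3 is double-bonded to O1 and carries a methylene group bonded to the ester group. Two bonds form: C8-C3 joins the methylene end to the aldehyde carbon, and C6-O1 joins the fluorine-bearing carbon to the oxygen. C8-C5 drops to a single bond, C9-C6 drops to a single bond, C5-C9 rises to a double bond and C3-O1 drops to a single bond. The product `COC(=O)C[C@H:3]1[CH2:8][CH:5]=[CH:9][C@@H:6](F)[O:1]1` is a six-membered ring containing O1, with the fluorine on C6 and the ester side chain on C3.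

The saddle point and the minima on both sides were optimised at B3LYP-D3(BJ)/def2-SVP in the gas phase, and every further level in this account is a single point on those geometries. How high is the barrier at each level? What reaction energy does each level assign to the step? How far does each barrier lie from the value at the level of the geometry? The setting, unless another is named: electronic energy, B3LYP-D3(BJ)/def2-SVP, the gas phase, with a barrier measured from the separated molecules.

The reference value for the step is a 14.3 kcal/mol barrier above the separated molecules, in electronic energy at B3LYP-D3(BJ)/def2-SVP in the gas phase. The first single point gives a 23.0 kcal/mol barrier above the separated molecules, in electronic energy at B3LYP/def2-SVP//B3LYP-D3(BJ)/def2-SVP in the gas phase. The series continues with a 12.3 kcal/mol barrier above the separated molecules, in electronic energy at PBE0-D3(BJ)/def2-SVP//B3LYP-D3(BJ)/def2-SVP in the gas phase. Two single points remain, and they pair one functional with two basis sets. The first of them returns an 18.4 kcal/mol barrier above the separated molecules, in electronic energy at M06-2X/6-311+G(d,p)//B3LYP-D3(BJ)/def2-SVP in the gas phase. The second returns a 19.4 kcal/mol barrier above the separated molecules, in electronic energy at M06-2X/def2-TZVP//B3LYP-D3(BJ)/def2-SVP in the gas phase.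

Now the reaction energies, in the same order of levels. The reference value is a -36.5 kcal/mol reaction energy between the separate, relaxed molecules of the two sides, in electronic energy at B3LYP-D3(BJ)/def2-SVP in the gas phase. The first single point gives a -29.4 kcal/mol reaction energy between the separate, relaxed molecules of the two sides, in electronic energy at B3LYP/def2-SVP//B3LYP-D3(BJ)/def2-SVP in the gas phase. Next comes a -44.7 kcal/mol reaction energy between the separate, relaxed molecules of the two sides, in electronic energy at PBE0-D3(BJ)/def2-SVP//B3LYP-D3(BJ)/def2-SVP in the gas phase. The remaining pair returns a -38.8 kcal/mol reaction energy between the separate, relaxed molecules of the two sides, in electronic energy at M06-2X/6-311+G(d,p)//B3LYP-D3(BJ)/def2-SVP in the gas phase and a -37.7 kcal/mol reaction energy between the separate, relaxed molecules of the two sides, in electronic energy at M06-2X/def2-TZVP//B3LYP-D3(BJ)/def2-SVP in the gas phase.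

What remains is the distance of each barrier from the reference value, with the dispersion term taken on its own at the start. At B3LYP-D3(BJ)/def2-SVP, in electronic energy, the D3(BJ) dispersion term lowers the barrier, counted from the separated molecules, by 8.7 kcal/mol. For the next level in the series, going from B3LYP-D3(BJ)/def2-SVP to PBE0-D3(BJ)/def2-SVP//B3LYP-D3(BJ)/def2-SVP, in electronic energy in the gas phase, lowers the barrier, counted from the separated molecules, by 2.0 kcal/mol. For the first of the remaining pair, going from B3LYP-D3(BJ)/def2-SVP to M06-2X/6-311+G(d,p)//B3LYP-D3(BJ)/def2-SVP, in electronic energy in the gas phase, raises the barrier, counted from the separated molecules, by 4.1 kcal/mol. For the second, going from B3LYP-D3(BJ)/def2-SVP to M06-2X/def2-TZVP//B3LYP-D3(BJ)/def2-SVP, in electronic energy in the gas phase, raises the barrier, counted from the separated molecules, by 5.1 kcal/mol.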